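`C[N+:2](=[CH2:3])[N-:9]C(=O)C(F)(F)F.NC(=O)[CH:6]=[CH2:4]`

What does exchanging the methyl group on C6 of the alkene for a carbamoyl group do to the barrier and to the transition state of this ring-forming reaction?

Both reactions start from the same partner, `[CH2:3]=[N+:2](C)[N-:9]C(=O)C(F)(F)F`, in which N2 carries the positive formal charge and is double-bonded to C3, while N9 carries the negative formal charge and the trifluoroacetyl group. Both alkenes have the double bond C6-C4, with C4 as a methylene end. In both reactions the new bonds C3-C6 and N9-C4 form in the same step, C3-N2 drops to a single bond and C6-C4 drops to a single bond. Each product holds a five-membered ring with two neighbouring nitrogens. The carbamoyl reaction is `C[N+:2](=[CH2:3])[N-:9]C(=O)C(F)(F)F.NC(=O)[CH:6]=[CH2:4]>>C[N:2]1[CH2:3][C@@H:6](C(N)=O)[CH2:4][N:9]1C(=O)C(F)(F)F`, and the methyl reaction is `C[N+:2](=[CH2:3])[N-:9]C(=O)C(F)(F)F.C[CH:6]=[CH2:4]>>C[N:2]1[CH2:3][C@H:6](C)[CH2:4][N:9]1C(=O)C(F)(F)F`.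

The one difference is the group on C6. That atom is itself a reacting atom, the carbon end of the new bond C3-C6. Its neighbour C4 is the carbon end of the new bond N9-C4. Two questions are open. How high is the barrier in each member? And what differs between the two transition states, bond by bond and in the charge on C6?

Energies come first: the setting, unless another is named: electronic energy, ωB97M-V/def2-TZVP//B3LYP-D3(BJ)/def2-SVP, the gas phase, with a barrier measured from the separated molecules. In the calculation, going from the methyl member to the carbamoyl member lowers the barrier in electronic energy above the separated molecules at ωB97M-V/def2-TZVP//B3LYP-D3(BJ)/def2-SVP in the gas phase by 4.4 kcal/mol, from 12.5 kcal/mol to 8.1 kcal/mol.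

Now the saddle points. For what follows, the bond orders are of Wiberg's kind, in the IAO basis and the charges are IAO charges, at B3LYP-D3(BJ)/def2-SVP. As for their position on the path, the transition state is early in both members. The shape of the transition state is exo in the methyl member and exo in the carbamoyl member, where the carbamoyl C=O lies s-trans to the reacting double bond C6-C4.

The group stands on C6. The bond to ask about next is C3-C6. How long is it at each transition state? Here C3-C6 at the transition state of the methyl member, 2.21 Å, is shorter than that bond at the transition state of the carbamoyl member, 2.26 Å. And the bond that closes at the neighbouring atom? The optimised structures have it that N9-C4 at the transition state of the methyl member, 2.30 Å, is longer than that bond at the transition state of the carbamoyl member, 2.19 Å. How do the two new bonds stand to each other in the carbamoyl member? Here at the transition state of the carbamoyl member, C3-C6 and N9-C4 are about equally far along.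

What charge sits on the atom that carries the group? The computed value is clear: the charge on C6 at the transition state of the carbamoyl member, -0.24 e, is more negative than that at the transition state of the methyl member, -0.16 e. For the remaining reacting atoms, the two members are about the same in the charge on C3, the charge on N9 and the charge on C4, all at the transition state.

Where does each step end? On the product side, the reaction energy in electronic energy between the separate, relaxed molecules of the two sides at ωB97M-V/def2-TZVP//B3LYP-D3(BJ)/def2-SVP in the gas phase for the carbamoyl member, -46.4 kcal/mol, is lower than that for the methyl member, -45.2 kcal/mol. For the level of the geometries, the barrier in electronic energy above the separated molecules at B3LYP-D3(BJ)/def2-SVP in the gas phase for the methyl member, 6.3 kcal/mol, is higher than that for the carbamoyl member, 2.1 kcal/mol.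

Which of the two distances goes with the barrier in this pair?

In this pair the lower barrier in electronic energy above the separated molecules at ωB97M-V/def2-TZVP//B3LYP-D3(BJ)/def2-SVP in the gas phase goes with the shorter N9-C4 distance at the transition state.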